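What could the forecaster see? It had the structures and the bonds that change, and it had no number from the calculation: no length, no charge, no energy. The reaction as drawn is `CC(C)/[CH:9]=[S+:6]/[O-:4].C[C:2](c1ccco1)=[CH2:7]>>CC(C)[C@H:9]1[S:6][O:4][CH2:7][C@@:2]1(C)c1ccco1`. As drawn, from left to right, this step is a 1,3-dipolar cycloaddition of a sulfine (a thiocarbonyl oxide) to an alkene. Partner A is `CC(C)/[CH:9]=[S+:6]/[O-:4]`, which bears O4, S6 and C9, and partner B is `[CH2:7]=[C:2](C)c1ccco1`, which bears C2 and C7. In partner A, C9 carries an isopropyl group and a double bond to S6, and S6 carries O4, with a formal positive charge on S6 and a formal negative charge on O4. In partner B, C2 carries a methyl group and a furan ring, and a double bond joins it to the methylene carbon C7. Two bonds must form, C9-C2 and O4-C7, and the product holds a five-membered ring of C9, S6, O4, C7 and C2.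

Which of these facts can carry a forecast? The forecaster reasoned that the furan ring on C2 would activate the alkene and that this should lower the barrier. It reasoned that O4 should bond to the open methylene end at C7 at small cost. It expected the bond at C2 to be slower to build, since C2 would be turning quaternary beside the methyl group and the furan ring. The forecaster concluded that the oxygen-carbon distance should be the shorter one at the transition state. It judged that the transition state would be central, given the advanced oxygen-carbon bond.

All of that waits on the calculation. The first thing to establish is whether a single saddle point joins the two sides. The path has a single stage, and its saddle point has a single imaginary frequency of 442i cm-1.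

Next, how long are the forming bonds at that point? The carbon-carbon contact shows a C9-C2 distance of 2.38 Å at the transition state. The forecast of 2.50 Å for C9-C2 is 0.12 Å longer than the calculated value and counts as a hit. The oxygen end shows an O4-C7 distance of 1.95 Å. The forecast of 2.02 Å for O4-C7 is 0.07 Å longer than the calculated value and counts as a hit. A distance needs its end point to be read. What are the finished bonds? The path ends with a C9-C2 distance of 1.57 Å at the product end of the path and an O4-C7 distance of 1.42 Å.

Lengths alone leave open how much bonding has arrived, and that needs a measure. Bond orders are Wiberg bond orders in the IAO basis and charges are IAO charges, at B3LYP-D3(BJ)/def2-SVP. The optimised structure has C9-C2 with a bond order of 0.30 at the transition state and O4-C7 with a bond order of 0.45. What of the bonds that the partners bring with them? Among them the saddle point has C9-S6 with a bond order of 1.33, C2-C7 with a bond order of 1.39 and S6-O4 with a bond order of 1.09. How much of the full change do the new bonds show? C9-C2 stands at 32% of its change in bond order, and O4-C7 stands at 46% of its change in bond order. The two forming bonds have made 39% of their change in bond order on average. The blind forecast that the transition state would be central does not hold: this is an early transition state.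

Which way does charge flow as the partners meet? Among the frontier orbitals, the gap from the HOMO of partner B to the LUMO of partner A at B3LYP-D3(BJ)/def2-SVP, 3.8 eV, is smaller than the gap from the HOMO of partner A to the LUMO of partner B at B3LYP-D3(BJ)/def2-SVP, 5.8 eV. In the charges of the whole partners, partner B has given up 0.06 e of charge at the transition state, and partner A has taken up 0.06 e of charge at the transition state.

That leaves the energy, and a number needs its terms before it can be trusted. What follows is electronic energy at ωB97M-V/def2-TZVP on geometries from B3LYP-D3(BJ)/def2-SVP in the gas phase wherever nothing else is named, with each barrier counted from the separated molecules. For the step as a whole the calculation has a -29.9 kcal/mol reaction energy in electronic energy between the separate, relaxed molecules of the two sides at ωB97M-V/def2-TZVP//B3LYP-D3(BJ)/def2-SVP in the gas phase. What does it cost to bend the partners into the saddle-point shape, and what comes back from their contact? The 13.7 kcal/mol of electronic energy to distort partner A, the 11.8 kcal/mol of electronic energy to distort partner B and the electronic interaction energy of -16.8 kcal/mol between them add up to the barrier of 8.7 kcal/mol in electronic energy above the separated molecules at B3LYP-D3(BJ)/def2-SVP in the gas phase. How much depends on the method chosen? The barrier in electronic energy above the separated molecules in the gas phase, always with the saddle point and the minima on both sides as optimised at B3LYP-D3(BJ)/def2-SVP, comes to 8.7 kcal/mol at B3LYP-D3(BJ)/def2-SVP, 18.8 kcal/mol at B3LYP-D3(BJ)/def2-TZVP, 13.3 kcal/mol at M06-2X/6-311+G(d,p), 16.8 kcal/mol at ωB97X-D/6-311+G(d,p) and 20.7 kcal/mol at ωB97M-V/def2-TZVP. The blind forecast of 13.0 kcal/mol for the barrier in electronic energy above the separated molecules at ωB97M-V/def2-TZVP//B3LYP-D3(BJ)/def2-SVP in the gas phase lies 7.7 kcal/mol under the calculated value.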